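Two bonds to make in `CC[C:6](C)=[N+:4]=[N-:7].C[CH:8]=[CH2:1]>>CC[C@:6]1(C)[N:4]=[N:7][CH2:1][C@H:8]1C`: C6-C8 forms and N7-C1 forms. Nothing has to break outright. C6-N4 drops to a single bond, and C8-C1 drops to a single bond. N4-N7 is drawn as a double bond on both sides of the arrow, so the drawings give that bond no change.

Now the left side, atom by atom. The diazo compound has C6 carrying a methyl group and an ethyl group, with a double bond to N4. N4 is the central nitrogen and bears the formal plus charge; N7 is the terminal nitrogen and bears the formal minus charge. In the alkene, C8 carries the methyl group and one hydrogen, and C1 is the methylene end.

Note to self: get the pairing right. The diazo carbon C6 ends up bonded to the methyl-bearing C8, and the terminal nitrogen N7 ends up bonded to the methylene C1.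

On the right side, the drawn product is a five-membered ring, running C6, N4, N7, C1, C8 and back to C6. It has no formal charges, and N4 and N7 are joined by a double bond. C6 now has four single bonds: to the methyl group, the ethyl group, N4 and C8. C8 also has four: to its methyl group, its hydrogen, C1 and C6. Both are stereocentres, and the drawing specifies the configuration at each.

This is one step with one saddle point, where the reacting atoms C6, N4, N7, C1 and C8 form a ring of five atoms. What that step costs is the next question.

Each number in a solvent rests on single points at the gas-phase geometries, in electronic energy at B3LYP-D3(BJ)/def2-SVP, and is set against the gas phase; the barrier is counted from the complex of the two partners; up to 0.5 kcal/mol counts as about the same. For forming C6-C8 and N7-C1, the calculation finds a barrier of 16.0 kcal/mol in the gas phase. The conductor-like model leaves the barrier unchanged to the tenth of a kcal/mol in acetonitrile and leaves it unchanged to the tenth of a kcal/mol in toluene: both count as about the same as in the gas phase. SMD leaves the barrier unchanged to the tenth of a kcal/mol in acetonitrile and raises it by 0.1 kcal/mol in toluene: both count as about the same as in the gas phase. In the drawn ring, C1 is the one carbon with two hydrogens. The conductor-like model and SMD lie within 0.5 kcal/mol of each other in the barrier, for each solvent. Charges are IAO charges. The labelled atoms are the diazo carbon C6, the two nitrogens N4 and N7, and the two alkene carbons C8 and C1; at them C6-C8 and N7-C1 form, C6-N4 drops to a single bond, C8-C1 drops to a single bond, and N4-N7 stands as a double bond in both drawings. At the transition state the labelled atoms bear 0.19 e less charge, signs aside, than at the reactant end of the path. In every 100 steps computed alike whose labelled atoms bear over 0.10 e less charge, signs aside, at the transition state, acetonitrile in the conductor-like model lowers the barrier in 31, raises it in 33 and leaves it about the same in 36: this step belongs to the 36 with about the same barrier; in SMD acetonitrile leaves this step's barrier about the same.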